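Student: Which bonds have to be made and broken in `[CH:6]#[N+:9][O-:8].COc1ccc(C[C:4]#[CH:2])cc1>>COc1ccc(C[c:4]2[cH:6][n:9][o:8][cH:2]2)cc1`?

Tutor: Two bonds form, C6-C4 and O8-C2, and no atom leaves its partner. The step drawn here, read from left to right, is a 1,3-dipolar cycloaddition of a nitrile oxide to an alkyne. The nitrile oxide is a chain of three atoms: C6 bears a hydrogen and is triply bonded to N9, N9 bears the positive formal charge, and O8 bears the negative one. The alkyne has its triple bond between C4 and C2. C2 is the terminal carbon and bears a hydrogen. C4 bears a methylene group, which links it to a benzene ring with a methoxy group in the para position. The new C6-C4 bond joins the carbon of the nitrile oxide to the inner alkyne carbon, the one with the methylene group. The new O8-C2 bond joins the oxygen to the terminal carbon. The product is an isoxazole, a ring of five atoms running C4, C6, N9, O8, C2. In that ring C6-N9 and C4-C2 are drawn as double bonds, and the formal charges on N9 and O8 are gone.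

Reaction energies are differences between the separate, relaxed molecules of the two sides; electronic energies in the gas phase are used throughout; one set of geometries, optimised at B3LYP-D3(BJ)/def2-SVP, serves both levels. This step's reaction energy is -81.3 kcal/mol at B3LYP-D3(BJ)/def2-SVP and -76.0 kcal/mol at B3LYP-D3(BJ)/def2-TZVP; that is a shift of +5.3 kcal/mol. In this class, with 231 steps counted, the same change of level shifts the reaction energy by +6.5 kcal/mol in the median, by +5.4 kcal/mol to +7.7 kcal/mol in eight of ten; this step is among those counted and lies under that span. Given a further step of the class, the estimate of the reaction energy at B3LYP-D3(BJ)/def2-TZVP is the value at B3LYP-D3(BJ)/def2-SVP plus 6.5 kcal/mol, allowing 1.2 kcal/mol, that span's farthest reach from its median; the margin tells how well the one level can stand in for the other in this class, not how accurate either is. Applied to this step, the rule turns -81.3 kcal/mol into -74.8 kcal/mol (plus 6.5 kcal/mol); at B3LYP-D3(BJ)/def2-TZVP the calculation gives -76.0 kcal/mol; the two values lie 1.2 kcal/mol apart, inside the margin; since the margin is the span's longer side, a step beyond the end nearer the median can still lie inside it.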